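`C[C:2](C)=[CH:3][CH2:5][O:8][S@:1](=O)c1ccco1`

Start with the ring in which the bonds change: at the saddle point, the reacting atoms S1, O8, C5, C3 and C2 form a ring of five atoms. You have the reaction in front of you here: `C[C:2](C)=[CH:3][CH2:5][O:8][S@:1](=O)c1ccco1>>C[C:2](C)([CH:3]=[CH2:5])[S:1](=O)(c1ccco1)=[O:8]`. As drawn, from left to right, this step is a [2,3] rearrangement of an allyl sulfinate to an allyl sulfone.

What do you find at each reacting atom of the reactant? S1 carries a doubly bonded oxygen that takes no part in the change, a furan ring joined through the carbon next to the ring oxygen, and the singly bonded O8, and the drawing fixes its configuration. O8 leads on to the methylene carbon C5. C5 is joined to C3, which bears one hydrogen and a double bond to C2, and C2 carries two methyl groups.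

Which bonds change? C5-O8 breaks and a new bond, C2-S1, forms. C3-C5 rises to a double bond, C2-C3 drops to a single bond, and O8-S1 rises to a double bond. What is new in the product? S1 now bears two doubly bonded oxygens, and C2 bears S1, C3 and both methyl groups, while C5 is a methylene end.

The two barriers told here count from the reactant at its lowest located minimum; in this class one molecule passes through the saddle point; all at B3LYP-D3(BJ)/def2-SVP in the gas phase, the geometries and harmonic frequencies too. No vibration is ever at rest; what all of them keep at absolute zero is the zero-point energy, and its change enters the barrier. This step's barrier goes from 35.4 kcal/mol in electronic energy to 33.6 kcal/mol with zero-point energy: by -1.8 kcal/mol. Over 98 counted steps of the class: a median correction of -1.2 kcal/mol, -1.5 kcal/mol to -0.9 kcal/mol for four in five; this step's correction lies under that range. Take 1.2 kcal/mol off a further step's electronic barrier to estimate its barrier with zero-point energy; of the class's counted steps at least four in five lay within the margin, 0.3 kcal/mol. 35.4 kcal/mol less 1.2 kcal/mol leaves 34.2 kcal/mol; computed: 33.6 kcal/mol; the gap, 0.6 kcal/mol, lies outside the margin.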